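Let me read the ring. `COC[C:6]1=[CH:7][CH:9]=[CH:5][C@H:8]1[B:2](C)C` is a five-membered carbon ring. C8 is its one saturated carbon. C8 carries a hydrogen and the dimethylboryl group, with boron as B2. C8 has two ring neighbours. C5 bears a hydrogen. C6 bears the methoxymethyl group. The two ring double bonds are C6-C7 and C5-C9.

Boron can move to either neighbour. That is the fork. I write one branch down, the shift away from the group: `COC[C:6]1=[CH:7][CH:9]=[CH:5][C@H:8]1[B:2](C)C>>COC[C:6]1=[CH:8][C@H:5]([B:2](C)C)[CH:9]=[CH:7]1`. Here B2-C5 forms and B2-C8 breaks. C8-C6 rises to a double bond. C9-C7 rises to a double bond. C5-C9 drops to a single bond. C7-C6 drops to a single bond.

Now the other branch, the shift onto the substituted carbon: `COC[C:6]1=[CH:7][CH:9]=[CH:5][C@@H:8]1[B:2](C)C>>COC[C@@:6]1([B:2](C)C)[CH:7]=[CH:9][CH:5]=[CH:8]1`. This branch is drawn from the mirror image of the first branch's reactant, but either enantiomer can take either path. Here B2-C6 forms and B2-C8 breaks. C8-C5 rises to a double bond. C7-C9 rises to a double bond. C6-C7 drops to a single bond. C9-C5 drops to a single bond.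

I compare the products as drawn. Both keep a five-membered ring. In one, C5 carries boron and a hydrogen, and the methoxymethyl group stays on C6, a doubly bonded ring carbon. In the other, C6 carries both the dimethylboryl group and the methoxymethyl group.

What would the structures alone suggest? The forecaster expected that the transition state would be open on the C5 side. The forecaster reasoned that a quaternary C6 would press the two groups against each other in the transition state and in the product. It thought that the methoxymethyl group would also give up some stabilisation once pulled off the diene. The forecaster expected that the shift away from the group would have the lower barrier. It guessed a definite size for the gap between the two barriers as well.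

What follows is electronic energy at ωB97M-V/def2-TZVP on geometries from B3LYP-D3(BJ)/def2-SVP in the gas phase, with each barrier counted from the reactant at its lowest located minimum, wherever nothing else is named. On the order of the two barriers, the blind forecast that the shift away from the group path would have the lower barrier holds: the barrier in electronic energy above the reactant at its lowest located minimum at ωB97M-V/def2-TZVP//B3LYP-D3(BJ)/def2-SVP in the gas phase on the shift onto the substituted carbon path, 7.7 kcal/mol, is higher than that on the shift away from the group path, 5.2 kcal/mol. The blind forecast of 2.5 kcal/mol for the gap by which the shift away from the group path would lie below the other, both barriers taken in electronic energy above the reactant at its lowest located minimum at ωB97M-V/def2-TZVP//B3LYP-D3(BJ)/def2-SVP in the gas phase, came out exactly right, which counts as a hit.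

Where does that leave the fork? The shift away from the group path is favoured over the shift onto the substituted carbon path, of the paths computed, and the barrier in electronic energy above the reactant at its lowest located minimum at ωB97M-V/def2-TZVP//B3LYP-D3(BJ)/def2-SVP in the gas phase of the shift away from the group path lies 2.5 kcal/mol below that of the shift onto the substituted carbon path.

Now I go to the saddle points. The bond orders are of Wiberg's kind, in the IAO basis and the charges are IAO charges, at B3LYP-D3(BJ)/def2-SVP. I take the new bond on each branch. B2-C5 stands at 59% of its change in bond order at the transition state of the shift away from the group path. Beside it, B2-C6 stands at 62% of its change in bond order at the transition state of the shift onto the substituted carbon path. I place each saddle point along its path. The transition state is central in both paths.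

Next I ask about the bond that both branches break, and about the atoms at its ends. The two paths are about the same in the share of its change in bond order that B2-C8 has made, the charge on B2 and the charge on C8, all at the transition state.

That leaves the receiving carbons, and these are different atoms. On the branch away from the group I find C5 with a charge of -0.20 e at the transition state of the shift away from the group path. On the other branch I find C6 with a charge of -0.07 e at the transition state of the shift onto the substituted carbon path.

I move on to the product end of each branch. The calculation gives a reaction energy on the shift away from the group path of 2.2 kcal/mol in electronic energy between the reactant and the product, each at its lowest located minimum at ωB97M-V/def2-TZVP//B3LYP-D3(BJ)/def2-SVP in the gas phase. The shift onto the substituted carbon comes to a reaction energy on the shift onto the substituted carbon path of 3.2 kcal/mol in electronic energy between the reactant and the product, each at its lowest located minimum at ωB97M-V/def2-TZVP//B3LYP-D3(BJ)/def2-SVP in the gas phase.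

One comparison remains: the barrier in electronic energy above the reactant at its lowest located minimum at B3LYP-D3(BJ)/def2-SVP in the gas phase on the shift onto the substituted carbon path, 9.2 kcal/mol, is higher than that on the shift away from the group path, 6.4 kcal/mol.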